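What barrier does each of the four paths open to `C=[N+]1CCC(=O)[N-]1` and `C=CC(=O)C(F)(F)F` have, and what at the transition state goes with those barriers?

All four paths share the same two molecules and the same kind of change. In the dipole, `O=C1CC[N+:8](=[CH2:1])[N-:7]1`, C1 is a methylene end double-bonded to N8, which carries the formal positive charge. N7 carries the formal negative charge and stands next to the ring carbonyl group. The alkene, `O=C(C(F)(F)F)[CH:4]=[CH2:5]`, has the trifluoroacetyl group on C4, and C5 is its methylene end. In each path C1 and N7 each take up one new bond to an alkene carbon, and a new ring closes through N8. C1-N8 drops to a single bond. C4-C5 drops to a single bond.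

The paths part in two ways. One is the pairing of the atoms. In `O=C1CC[N+:8](=[CH2:1])[N-:7]1.O=C(C(F)(F)F)[CH:4]=[CH2:5]>>O=C1CC[N:8]2[CH2:1][CH2:5][C@H:4](C(=O)C(F)(F)F)[N:7]12` the substituted carbon goes to nitrogen: C1-C5 forms and N7-C4 forms. In `O=C1CC[N+:8](=[CH2:1])[N-:7]1.O=C(C(F)(F)F)[CH:4]=[CH2:5]>>O=C1CC[N:8]2[CH2:1][C@H:4](C(=O)C(F)(F)F)[CH2:5][N:7]12` the substituted carbon goes to carbon: C1-C4 forms and N7-C5 forms. The other is the shape of the transition state, endo or exo, within each pairing. The two paths at nitrogen lead to `O=C1CC[N:8]2[CH2:1][CH2:5][C@H:4](C(=O)C(F)(F)F)[N:7]12`, the endo path at carbon to `O=C1CC[N:8]2[CH2:1][C@H:4](C(=O)C(F)(F)F)[CH2:5][N:7]12` and the exo path at carbon to `O=C1CC[N:8]2[CH2:1][C@@H:4](C(=O)C(F)(F)F)[CH2:5][N:7]12`. The products drawn for the paths at carbon are mirror images, but the hand shown is arbitrary: each path gives both enantiomers of its product. All four transition states are s-cis at the non-reacting carbonyl group on C4.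

Two questions are open: how far have the new bonds come in each path, and how high is each barrier? For the bonds and charges that follow, the bond orders are of Wiberg's kind, in the IAO basis and the charges are IAO charges, at B3LYP-D3(BJ)/def2-SVP.

Take the exo substituted carbon at nitrogen path, with C1-C5 and N7-C4 in the making. On average the two forming bonds stand at 32% of their change in bond order at the transition state of the exo substituted carbon at nitrogen path, and C1-C5 is further along than N7-C4 at the transition state of the exo substituted carbon at nitrogen path. The endo path with this pairing comes next. On average the two forming bonds stand at 28% of their change in bond order at the transition state of the endo substituted carbon at nitrogen path, and at the transition state of the endo substituted carbon at nitrogen path, C1-C5 is further along than N7-C4. With the other pairing, C1-C4 and N7-C5 are the bonds in the making. On average the two forming bonds stand at 30% of their change in bond order at the transition state of the endo substituted carbon at carbon path, and at the transition state of the endo substituted carbon at carbon path, N7-C5 is further along than C1-C4. The exo path with this pairing remains. On average the two forming bonds stand at 32% of their change in bond order at the transition state of the exo substituted carbon at carbon path, and at the transition state of the exo substituted carbon at carbon path, N7-C5 is further along than C1-C4.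

Now the barriers. The level is ωB97M-V/def2-TZVP//B3LYP-D3(BJ)/def2-SVP in the gas phase, the energies are given in electronic energy and a barrier is counted from the separated molecules, unless something else is named. In the calculation, in rising order of the barrier in electronic energy above the separated molecules at ωB97M-V/def2-TZVP//B3LYP-D3(BJ)/def2-SVP in the gas phase: the endo substituted carbon at carbon path, -4.0 kcal/mol; the exo substituted carbon at carbon path, 0.4 kcal/mol, and the endo substituted carbon at nitrogen path, 0.6 kcal/mol, about the same; the exo substituted carbon at nitrogen path, 3.5 kcal/mol.

Within the pair at carbon, the endo substituted carbon at carbon path is favoured over the exo substituted carbon at carbon path, of the paths computed. The barrier in electronic energy above the separated molecules at ωB97M-V/def2-TZVP//B3LYP-D3(BJ)/def2-SVP in the gas phase of the endo substituted carbon at carbon path lies 4.4 kcal/mol below that of the exo substituted carbon at carbon path. Turning to the endo path at nitrogen, the barrier in electronic energy above the separated molecules at ωB97M-V/def2-TZVP//B3LYP-D3(BJ)/def2-SVP in the gas phase of the endo substituted carbon at carbon path lies 4.6 kcal/mol below that of the endo substituted carbon at nitrogen path. The exo path at nitrogen stands beside it as well: the barrier in electronic energy above the separated molecules at ωB97M-V/def2-TZVP//B3LYP-D3(BJ)/def2-SVP in the gas phase of the endo substituted carbon at carbon path lies 7.5 kcal/mol below that of the exo substituted carbon at nitrogen path.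

What of the products? In rising order of the reaction energy in electronic energy between the separate, relaxed molecules of the two sides at ωB97M-V/def2-TZVP//B3LYP-D3(BJ)/def2-SVP in the gas phase: the endo substituted carbon at carbon path, -44.2 kcal/mol, and the exo substituted carbon at carbon path, -44.2 kcal/mol, and the endo substituted carbon at nitrogen path, -43.7 kcal/mol, and the exo substituted carbon at nitrogen path, -43.7 kcal/mol, about the same.

What sets the transition states apart? As to their place on the path, the transition state is early in all four paths. How evenly do the two new bonds come along in each? In rising order of the synchronicity at the transition state: the endo substituted carbon at carbon path, 0.37; the endo substituted carbon at nitrogen path, 0.46, and the exo substituted carbon at carbon path, 0.46, about the same; the exo substituted carbon at nitrogen path, 0.60.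

N7 takes up a new bond in every path. In rising order of the charge on N7 at the transition state: the exo substituted carbon at nitrogen path, -0.28 e, and the endo substituted carbon at nitrogen path, -0.27 e, about the same; the endo substituted carbon at carbon path, -0.23 e, and the exo substituted carbon at carbon path, -0.23 e, about the same. Does the charge on N7 go along with the barrier here?

Among the four paths, in every pair that differs in both, the lower barrier in electronic energy above the separated molecules at ωB97M-V/def2-TZVP//B3LYP-D3(BJ)/def2-SVP in the gas phase goes with the less negative charge on N7 at the transition state; in two further pairs the barrier differs though that charge does not.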